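How high is the barrier for `C[C:9]([CH:7]=[C:4](C)C)=[C:3](N)N>>C[C:9]1=[CH:7][C:4](C)(C)[C:3]1(N)N`, and how far does that number depend on the level of theory I pick?

Start with the bonds, read straight off the drawing. C3-C4 is the new bond, and it closes the ring. C3-C9 drops to a single bond, C4-C7 drops to a single bond, and C9-C7 rises to a double bond. No bond breaks outright: one bond is new, and three bonds change their order.

Now look at the atoms that carry those changes. In the reactant the four carbons run as a chain, C3, C9, C7, C4, with a double bond at each end and a single bond in the middle. C3 carries two amino groups, C4 carries two methyl groups, C9 carries one methyl group and C7 carries one hydrogen. The two ends of the chain, C3 and C4, are the atoms that have to meet. The product is a four-membered ring made of those same four carbons. At the saddle point the reacting atoms form a ring of four atoms.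

The saddle point and the minima on both sides were optimised at B3LYP-D3(BJ)/def2-SVP, and every other level here is a single point on those geometries. That leaves your question in three parts. How high is the barrier at the geometry's own level? What do the two single points give for the same step? And how large is the shift in each case?

Here is the convention for what comes next: the level is B3LYP-D3(BJ)/def2-SVP in the gas phase and the energies are given in electronic energy, unless something else is named; a barrier is counted from the minimum at the reactant end of the path. In the calculation, this ring closure has a barrier of 44.5 kcal/mol in electronic energy above the minimum at the reactant end of the path at B3LYP-D3(BJ)/def2-SVP in the gas phase. The first single point on these geometries yields a barrier of 48.1 kcal/mol in electronic energy above the minimum at the reactant end of the path at M06-2X/def2-TZVP//B3LYP-D3(BJ)/def2-SVP in the gas phase. The second single point yields a barrier of 46.4 kcal/mol in electronic energy above the minimum at the reactant end of the path at ωB97M-V/def2-TZVP//B3LYP-D3(BJ)/def2-SVP in the gas phase.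

Now look at the product end of the path, taking the levels in the same order. The computed step has a reaction energy of 15.8 kcal/mol in electronic energy between the minima at the two ends of the path at B3LYP-D3(BJ)/def2-SVP in the gas phase. The first single point yields a reaction energy of 14.4 kcal/mol in electronic energy between the minima at the two ends of the path at M06-2X/def2-TZVP//B3LYP-D3(BJ)/def2-SVP in the gas phase. The second yields a reaction energy of 11.5 kcal/mol in electronic energy between the minima at the two ends of the path at ωB97M-V/def2-TZVP//B3LYP-D3(BJ)/def2-SVP in the gas phase.

Last come the shifts in the barrier, each counted against the geometry's own level. For the first single point, going from B3LYP-D3(BJ)/def2-SVP to M06-2X/def2-TZVP//B3LYP-D3(BJ)/def2-SVP, in electronic energy in the gas phase, raises the barrier, counted from the minimum at the reactant end of the path, by 3.5 kcal/mol. For the second, going from B3LYP-D3(BJ)/def2-SVP to ωB97M-V/def2-TZVP//B3LYP-D3(BJ)/def2-SVP, in electronic energy in the gas phase, raises the barrier, counted from the minimum at the reactant end of the path, by 1.9 kcal/mol.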